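What, exactly, is drawn? `C[C:3]1=[CH:8][CH:4]=[CH:7]C1` is a five-membered ring with one double bond between C3 and C8 and another between C4 and C7. C3 carries a methyl group, C7 carries a hydrogen, and a ring methylene links the two. `COC(=O)C[CH:5]=[O:6]` has its carbonyl between C5 and O6; C5 carries a hydrogen and a methylene that leads on to the ester group.

Which bonds have to form? Two, and the drawing leaves open which end of the ring takes which end of the carbonyl. On the ortho paths C3-C5 forms and C7-O6 closes the new ring: `C[C:3]1=[CH:8][CH:4]=[CH:7]C1.COC(=O)C[CH:5]=[O:6]>>COC(=O)C[C@@H:5]1[C@:3]2(C)C[C@@H:7]([CH:4]=[CH:8]2)[O:6]1`. On the meta paths C7-C5 forms and C3-O6 closes it: `C[C:3]1=[CH:8][CH:4]=[CH:7]C1.COC(=O)C[CH:5]=[O:6]>>COC(=O)C[C@@H:5]1[C@H:7]2C[C@:3](C)([CH:8]=[CH:4]2)[O:6]1`. Each pairing then goes by two names, endo and exo, which makes four paths from the same two molecules: exo ortho, endo meta, endo ortho and exo meta. On all four, C3-C8, C4-C7 and C5-O6 drop to single bonds and C4-C8 rises to a double bond.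

What could be said before any calculation? The forecaster reasoned that the methyl group on C3 would push electron density toward C7. It reasoned that the aldehyde carbon C5 would be the electrophilic end, and that C7 with C5 would be the matched pairing. The forecaster argued that the ortho paths would join two substituted carbons in one forming bond, whereas the meta paths would put the small oxygen on the methylated carbon. The forecaster expected that both effects would lower the meta barriers below the ortho ones. Within each pairing it expected endo to lie slightly below exo, since the ester-bearing methylene should gain contact with the diene ring. The forecaster expected that the barriers would rise in the order endo meta, exo meta, endo ortho, exo ortho.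

Here the level is ωB97M-V/def2-TZVP//B3LYP-D3(BJ)/def2-SVP in the gas phase, energies are told in electronic energy and a barrier is measured from the separated molecules, save where something else is named. The blind forecast that the barriers would rise in the order the endo meta path, the exo meta path, the endo ortho path and the exo ortho path holds as far as the calculation tells them apart: in rising order of the barrier in electronic energy above the separated molecules at ωB97M-V/def2-TZVP//B3LYP-D3(BJ)/def2-SVP in the gas phase: the endo meta path, 14.3 kcal/mol; the exo meta path, 16.5 kcal/mol, and the endo ortho path, 17.1 kcal/mol, about the same; the exo ortho path, 21.9 kcal/mol.

What does the calculation say of the two meta paths, which make the same bonds? The endo meta path is favoured over the exo meta path, of the paths computed, and the barrier in electronic energy above the separated molecules at ωB97M-V/def2-TZVP//B3LYP-D3(BJ)/def2-SVP in the gas phase of the endo meta path lies 2.2 kcal/mol below that of the exo meta path. Against the endo ortho path, the barrier in electronic energy above the separated molecules at ωB97M-V/def2-TZVP//B3LYP-D3(BJ)/def2-SVP in the gas phase of the endo meta path lies 2.8 kcal/mol below that of the endo ortho path. Against the exo ortho path, the barrier in electronic energy above the separated molecules at ωB97M-V/def2-TZVP//B3LYP-D3(BJ)/def2-SVP in the gas phase of the endo meta path lies 7.6 kcal/mol below that of the exo ortho path.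

Next come the bonds themselves at the saddle points: bond orders are Wiberg bond orders in the IAO basis, at B3LYP-D3(BJ)/def2-SVP. In all four paths the reacting atoms form a ring of six atoms there, and the transition state is central in all four paths.

How far has each forming bond come? C3-C5 stands at 51% of its change in bond order at the transition state of the exo ortho path, and C7-O6 stands at 39% of its change in bond order. And with the carbonyl turned round? C7-C5 stands at 55% of its change in bond order at the transition state of the endo meta path, and C3-O6 stands at 34% of its change in bond order. At the transition state of the endo meta path, C7-C5 is further along than C3-O6. The remaining ortho path needs the same check: C3-C5 stands at 54% of its change in bond order at the transition state of the endo ortho path, and C7-O6 stands at 40% of its change in bond order. And the remaining meta path? C7-C5 stands at 55% of its change in bond order at the transition state of the exo meta path, and C3-O6 stands at 32% of its change in bond order. C7-C5 is further along than C3-O6 at the transition state of the exo meta path. Is there one number for how evenly the two bonds have come? In rising order of the synchronicity at the transition state: the exo meta path, 0.74, and the endo meta path, 0.76, about the same; the endo ortho path, 0.86, and the exo ortho path, 0.86, about the same.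

The four products differ as drawn: `COC(=O)C[C@H]1O[C@@H]2C=C[C@@]1(C)C2`, `COC(=O)C[C@H]1O[C@@]2(C)C=C[C@@H]1C2`, `COC(=O)C[C@@H]1O[C@@H]2C=C[C@@]1(C)C2` and `COC(=O)C[C@@H]1O[C@@]2(C)C=C[C@@H]1C2`. Where do they lie against the starting molecules? In rising order of the reaction energy in electronic energy between the separate, relaxed molecules of the two sides at ωB97M-V/def2-TZVP//B3LYP-D3(BJ)/def2-SVP in the gas phase: the endo meta path, -16.3 kcal/mol, and the exo meta path, -16.0 kcal/mol, about the same; the endo ortho path, -13.8 kcal/mol, and the exo ortho path, -13.5 kcal/mol, about the same. Does the reaction energy go along with the barrier here? Among the four paths, in every pair that differs in both, the lower barrier in electronic energy above the separated molecules at ωB97M-V/def2-TZVP//B3LYP-D3(BJ)/def2-SVP in the gas phase goes with the lower reaction energy between the separate, relaxed molecules of the two sides; in two further pairs the barrier differs though the reaction energy does not.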